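In `C/[N+:1]([O-:6])=[CH:8]/C1CC1.C1[CH:5]=[CH:3]1>>C[N:1]1[O:6][C@H:3]2C[C@H:5]2[C@H:8]1C1CC1`, two groups sit on the reacting nitrone: a methyl group on N1, the middle atom of the dipole, and a cyclopropyl group on C8, which also carries one hydrogen.

As drawn, from left to right, this step is a 1,3-dipolar cycloaddition of a nitrone to an alkene.

The nitrone has a formal positive charge on N1, a formal negative charge on O6 and a double bond C8-N1. The alkene is cyclopropene, a three-membered ring in which C3 and C5 each carry one hydrogen and share the double bond C5-C3, with a methylene group bonded to both. C8-C5 forms between the carbon end of the dipole and one alkene carbon, and O6-C3 forms between the oxygen end and the other alkene carbon. C8-N1 drops to a single bond, and C5-C3 drops to a single bond. The formal charges on N1 and O6 are absent from the product `C[N:1]1[O:6][C@H:3]2C[C@H:5]2[C@H:8]1C1CC1`. There N1, O6, C3, C5 and C8 make up a ring of five atoms, which shares C5-C3 with the three-membered ring, and the drawing gives C3, C5 and C8 defined configurations.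

As its zero a barrier has the separated molecules; the geometries are those optimised in the gas phase, and a solvent model enters by single-point energies on them; the barriers told here are electronic energies, all at B3LYP-D3(BJ)/def2-SVP. This step's barrier is 3.4 kcal/mol in the gas phase and 6.0 kcal/mol in a conductor-like polarizable continuum model of acetonitrile, a shift of +2.6 kcal/mol with the change of medium. Across the 489 steps counted in this class, a median shift of +3.0 kcal/mol is found, and a span of +1.6 kcal/mol to +4.4 kcal/mol for eight of ten; this step belongs to those counted and lies within that span. As for a further step of this class, to get the barrier in the conductor-like model of acetonitrile, add 3.0 kcal/mol to the one in the gas phase, the margin being 1.4 kcal/mol, the farthest that the span runs from its median; what the margin covers is the shift's spread among the counted steps, not a model's error. On the present step 3.4 kcal/mol plus 3.0 kcal/mol comes out at 6.4 kcal/mol, and the calculation in the conductor-like model of acetonitrile has 6.0 kcal/mol, and that leaves 0.4 kcal/mol, inside the margin; had nothing been added, 2.6 kcal/mol would lie between the two.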